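Notes to self on this series, starting from the drawings. The dipole is the same in all five members: `C1CC1[N+:3](=[CH2:9])[O-:4]`. N3 carries the positive charge and bears a cyclopropyl ring, a double bond to the methylene carbon C9, and O4 with its negative charge. The alkene of the first member is `C[C:7](C)=[CH:8]C(F)(F)F`. C7 carries two methyl groups and C8 carries one hydrogen and the group that varies, so C7 has no hydrogen at all. Nothing on the dipole changes from member to member, and nothing on C7 does either.

The whole step for that member, as drawn: `C1CC1[N+:3](=[CH2:9])[O-:4].C[C:7](C)=[CH:8]C(F)(F)F>>C[C:7]1(C)[O:4][N:3](C2CC2)[CH2:9][C@H:8]1C(F)(F)F`. Two bonds form, C9-C8 and O4-C7. C9-N3 drops to a single bond, and C8-C7 drops to a single bond. The reacting atoms O4, N3, C9, C8 and C7 form a ring of five atoms at the transition state. The varied group therefore sits directly on the alkene carbon that takes C9, one bond away from C7, the carbon that takes O4.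

What differs is the atom bonded to C8 and what hangs on it. The alkene of the nitro member is `C[C:7](C)=[CH:8][N+](=O)[O-]`: C8 bonds to nitrogen, and that nitrogen has a double bond to oxygen. The trifluoroacetyl alkene, `C[C:7](C)=[CH:8]C(=O)C(F)(F)F`, has a carbonyl carbon on C8, and a trifluoromethyl group is bonded to that carbonyl carbon. These two groups put a second double bond right beside the alkene as drawn. In the trifluoromethyl member and in the cyanomethyl alkene, `C[C:7](C)=[CH:8]CC#N`, C8 bonds to a saturated carbon. That carbon holds three fluorines in one case, and in the other it is a methylene carrying the cyano group. The trifluoromethoxy alkene, `C[C:7](C)=[CH:8]OC(F)(F)F`, stands apart, with oxygen on C8 and a trifluoromethyl group bonded to that oxygen.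

Before any numbers, here is what a forecaster expected from the structures alone. The forecaster reasoned that O4 would be the nucleophilic end of the dipole and that the reaction would go fastest with C7 made electron-poor by a conjugating acceptor on C8. It reasoned that the nitro group would be the strongest conjugated acceptor and would give the lowest barrier. The forecaster expected that the trifluoroacetyl group would come second. The forecaster thought that the trifluoromethyl group would withdraw only by induction and would give a moderate barrier. The forecaster judged that the cyanomethyl group would act almost like an alkyl substituent and that the barrier would climb there. The forecaster expected that the oxygen lone pair of the trifluoromethoxy group would push density toward C7 and that this member would have the highest barrier of all.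

The barriers themselves next. From here on, what follows is electronic energy at ωB97M-V/def2-TZVP on geometries from B3LYP-D3(BJ)/def2-SVP in the gas phase, with each barrier counted from the separated molecules, wherever nothing else is named. The blind forecast that the barriers would rise in the order the nitro member, the trifluoroacetyl member, the trifluoromethyl member, the cyanomethyl member and the trifluoromethoxy member does not hold: in rising order of the barrier in electronic energy above the separated molecules at ωB97M-V/def2-TZVP//B3LYP-D3(BJ)/def2-SVP in the gas phase: the trifluoroacetyl member, 6.0 kcal/mol; the nitro member, 8.0 kcal/mol; the trifluoromethyl member, 10.0 kcal/mol; the cyanomethyl member, 11.6 kcal/mol; the trifluoromethoxy member, 16.3 kcal/mol. That comes to a range of 10.3 kcal/mol between the lowest and the highest value of the barrier in electronic energy above the separated molecules at ωB97M-V/def2-TZVP//B3LYP-D3(BJ)/def2-SVP in the gas phase in the series. Beside it stands a range of 8.6 kcal/mol between the lowest and the highest value of the barrier in electronic energy above the separated molecules at B3LYP-D3(BJ)/def2-SVP in the gas phase in the series.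

What moves along with these barriers? Start with the reaction energy. Across the five, in rising order of the reaction energy in electronic energy between the separate, relaxed molecules of the two sides at ωB97M-V/def2-TZVP//B3LYP-D3(BJ)/def2-SVP in the gas phase: the cyanomethyl member, -37.9 kcal/mol; the trifluoromethyl member, -36.8 kcal/mol, and the trifluoromethoxy member, -36.5 kcal/mol, and the nitro member, -36.3 kcal/mol, about the same; the trifluoroacetyl member, -33.6 kcal/mol. Does the reaction energy go along with the barrier here?
Among the five members, in six of the seven pairs that differ in both, the lower barrier in electronic energy above the separated molecules at ωB97M-V/def2-TZVP//B3LYP-D3(BJ)/def2-SVP in the gas phase goes with the higher reaction energy between the separate, relaxed molecules of the two sides, in the other one with the lower; in three further pairs the barrier differs though the reaction energy does not.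

Next quantity: the O4-C7 distance. The transition states show an O4-C7 distance of 2.10 Å at the transition state of the trifluoromethyl member, an O4-C7 distance of 1.99 Å at the transition state of the nitro member and an O4-C7 distance of 1.87 Å at the transition state of the trifluoroacetyl member. The remaining two have an O4-C7 distance of 2.13 Å at the transition state of the trifluoromethoxy member and an O4-C7 distance of 2.16 Å at the transition state of the cyanomethyl member. Does that distance go along with the barrier?
Among the five members, in every pair that differs in both, the lower barrier in electronic energy above the separated molecules at ωB97M-V/def2-TZVP//B3LYP-D3(BJ)/def2-SVP in the gas phase goes with the shorter O4-C7 distance at the transition state; in two further pairs the barrier differs though that distance does not.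

Charges come next. A note for the rest of these pages: charges are IAO charges and bond orders are Wiberg bond orders in the IAO basis, at B3LYP-D3(BJ)/def2-SVP. C8 carries the varied group, and in the calculation, in rising order of the charge on C8 at the transition state: the trifluoroacetyl member, -0.27 e, and the trifluoromethyl member, -0.25 e, about the same; the cyanomethyl member, -0.17 e, and the nitro member, -0.16 e, about the same; the trifluoromethoxy member, -0.03 e. Does the charge on C8 go along with the barrier?
Among the five members, in seven of the eight pairs that differ in both, the lower barrier in electronic energy above the separated molecules at ωB97M-V/def2-TZVP//B3LYP-D3(BJ)/def2-SVP in the gas phase goes with the more negative charge on C8 at the transition state, in the other one with the less negative; in two further pairs the barrier differs though that charge does not.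

Last come the two new bonds, one at a time. For O4-C7, in rising order of the share of its change in bond order that O4-C7 has made at the transition state: the cyanomethyl member, 35%, and the trifluoromethoxy member, 35%, and the trifluoromethyl member, 38%, about the same; the nitro member, 44%; the trifluoroacetyl member, 54%. On the other new bond, C9-C8 stands at 43% of its change in bond order at the transition state of the trifluoromethyl member, and C9-C8 stands at 40% of its change in bond order at the transition state of the nitro member. C9-C8 stands at 37% of its change in bond order at the transition state of the trifluoroacetyl member, and C9-C8 stands at 41% of its change in bond order at the transition state of the trifluoromethoxy member. C9-C8 stands at 46% of its change in bond order at the transition state of the cyanomethyl member. Two members get a direct statement on the pair: at the transition state of the trifluoroacetyl member, O4-C7 is further along than C9-C8, and O4-C7 and C9-C8 are about equally far along at the transition state of the nitro member. Along the path, the transition state of the trifluoroacetyl member is central, and the transition state of the trifluoromethoxy member is early.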